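Which bonds have to be made and broken in `Fc1c(F)c(F)c(-[c:4]2nc[cH:6][n:2][n:1]2)c(F)c1F.C1CC1[C:8]#[CH:7]>>Fc1c(F)c(F)c(-[c:4]2nc[cH:6][c:8](C3CC3)[cH:7]2)c(F)c1F.[N:2]#[N:1]`? C4-C7 and C6-C8 form; C4-N1 and N2-C6 break. As drawn, from left to right, this step is a Diels-Alder reaction of a triazine or pyridazine with an alkyne in which dinitrogen leaves in the same kinetic step. From the saddle point the path followed at this level leads down to the aromatic ring and dinitrogen and passes the bicyclic adduct's geometry without stopping at a minimum. What are the two molecules? The first, `Fc1c(F)c(F)c(-[c:4]2nc[cH:6][n:2][n:1]2)c(F)c1F`, is a triazine: a six-membered ring of three nitrogens and three carbons, with a pentafluorophenyl group on one ring carbon. That carbon is C4, and it stands between N1 and the unlabelled ring nitrogen. Across the ring from it lies C6, which bears one hydrogen and is bonded to N2 and to an unlabelled ring carbon. N1 and N2 are bonded to each other, and they link C4 to C6. And the second molecule? It is `[CH:7]#[C:8]C1CC1`, a terminal alkyne. Its end carbon, C7, bears one hydrogen, and C8 bears the cyclopropyl group, with a triple bond drawn between the two. What comes out? N1 and N2 leave as dinitrogen, `[N:2]#[N:1]`, and the ring that stays is the pyridine `Fc1c(F)c(F)c(-[c:4]2[cH:7][c:8](C3CC3)[cH:6]cn2)c(F)c1F`. You now find C7 and C8 in the ring where N1 and N2 stood, with the unlabelled nitrogen as its one ring nitrogen. C4 bears the pentafluorophenyl group and is bonded to C7, which bears its hydrogen; C8 bears the cyclopropyl group and is bonded to C6. Both barriers are electronic energies in the gas phase, counted from the separated molecules, on geometries from B3LYP-D3(BJ)/def2-SVP. Between B3LYP-D3(BJ)/def2-SVP and B3LYP-D3(BJ)/def2-TZVP this step's barrier moves by +3.9 kcal/mol: from 20.0 kcal/mol to 23.9 kcal/mol. In its class the 296 steps computed alike have a median move of +3.5 kcal/mol; eight of ten moves range from +2.7 kcal/mol to +5.0 kcal/mol: this step lies inside that span. The barrier at B3LYP-D3(BJ)/def2-TZVP of a next step computed alike is estimated by its barrier at B3LYP-D3(BJ)/def2-SVP with the class's median added, give or take 1.5 kcal/mol: the sum lay that near in eight of ten or more of the steps counted. Before anything is added, this step's two barriers stand 3.9 kcal/mol apart; the median puts the sum at 23.5 kcal/mol, a distance of 0.4 kcal/mol: within the allowance. The 296 steps counted include this step.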